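Start with the groups on the reacting atoms of `C/[CH:5]=[CH:9]/[CH2:3][O:7]/[CH:1]=[CH:8]\C1OCCO1`. C5 carries a methyl group and is doubly bonded to C9. C3 is a methylene carbon between C9 and the ether oxygen O7. On the other side of O7 stands the enol ether pair C1 and C8, and C8 carries a five-membered acetal ring with two oxygen atoms. To reach `C[C@@H:5]([CH:9]=[CH2:3])[C@H:8](C1OCCO1)[CH:1]=[O:7]`, C8-C5 forms and O7-C3 breaks. C1-O7 rises to a double bond, which gives the aldehyde, and C3-C9 rises to a double bond, which gives the end vinyl group. C8-C1 drops to a single bond, and C9-C5 drops to a single bond. At the transition state the reacting atoms form a ring of six atoms, a chair.

The forecaster reasoned that the methyl group on C5 would cost little in that chair. It reasoned that the acetal ring on C8 would be forced into a less comfortable position and should push the barrier up somewhat against the unsubstituted parent. The oxygen atoms were expected to give no strong acceleration. For the reaction energy, the forecaster argued that the new carbonyl group should make the step run downhill. It thought that the less substituted vinyl group and the two neighbouring stereocentres of the product would take back some of that gain.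

Before any figure, the convention: energies are given in electronic energy at ωB97M-V/def2-TZVP//B3LYP-D3(BJ)/def2-SVP in the gas phase, unless something else is named, and a barrier is counted from the reactant at its lowest located minimum. For this rearrangement the calculation finds a barrier of 30.6 kcal/mol in electronic energy above the reactant at its lowest located minimum at ωB97M-V/def2-TZVP//B3LYP-D3(BJ)/def2-SVP in the gas phase. The blind forecast of 31.0 kcal/mol for the barrier in electronic energy above the reactant at its lowest located minimum at ωB97M-V/def2-TZVP//B3LYP-D3(BJ)/def2-SVP in the gas phase came out 0.4 kcal/mol too high, which counts as a hit. On the energy of the whole step, the blind forecast of -17.0 kcal/mol for the reaction energy in electronic energy between the separate, relaxed molecules of the two sides at ωB97M-V/def2-TZVP//B3LYP-D3(BJ)/def2-SVP in the gas phase came out 1.8 kcal/mol too high, which counts as a hit.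

The same saddle point can be quoted in other kinds of energy. With the vibrations added, going from electronic energy to electronic energy with zero-point energy at B3LYP-D3(BJ)/def2-SVP in the gas phase lowers the barrier, counted from the reactant at its lowest located minimum, by 1.1 kcal/mol. One kind further, going from electronic energy to enthalpy at B3LYP-D3(BJ)/def2-SVP in the gas phase lowers the barrier, counted from the reactant at its lowest located minimum, by 1.6 kcal/mol. The harmonic free energy comes next: going from electronic energy to free energy (harmonic, 1 atm) at B3LYP-D3(BJ)/def2-SVP in the gas phase moves the barrier, counted from the reactant at its lowest located minimum, by 0.9 kcal/mol, which counts as about the same. In the treatment of low modes after Grimme, each vibration's entropy lies between that of a harmonic oscillator and that of a free rotor, closer to the rotor the softer the vibration is, while zero-point energy and enthalpy stay harmonic. Treated that way, the step has a barrier of 30.5 kcal/mol in free energy (low modes after Grimme, 1 atm) above the reactant at its lowest located minimum at ωB97M-V/def2-TZVP//B3LYP-D3(BJ)/def2-SVP in the gas phase. With the other standard state and harmonic modes the result is a barrier of 31.4 kcal/mol in free energy (harmonic, 1 M) above the reactant at its lowest located minimum at ωB97M-V/def2-TZVP//B3LYP-D3(BJ)/def2-SVP in the gas phase. The count can also start elsewhere, and the path then shows a barrier of 30.6 kcal/mol in electronic energy above the minimum at the reactant end of the path at ωB97M-V/def2-TZVP//B3LYP-D3(BJ)/def2-SVP in the gas phase.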